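On seeing `C[C@@:4](O)([CH:8]=[O:1])[O:3]N` and `C[C@@:4]1(O)[O:1][C@H:8]1[O:3]N`, the forecaster thought of an aminooxy group that would walk from one carbon to its neighbour. The drawn structures set the frame. O3 carries the amino group and is bonded to C4, which also bears a methyl and a hydroxyl group. C8 is the aldehyde carbon, doubly bonded to O1. In the product O3 sits on C8, and O1 bridges C8 and C4 in a ring of three atoms. The whole change is written as `C[C@:4](O)([O:3]N)[CH:8]=[O:1]>>C[C@@:4]1(O)[O:1][C@H:8]1[O:3]N`.

The forecaster pictured all of these changes happening at once, in an arrangement where the partial bonds would be poorly aligned. It reasoned that nothing would ease the cost, since the molecule is neutral and uncatalysed and no proton transfer would assist the leaving oxygen. The forecaster argued that the hydroxyl and methyl groups on C4 could support some positive character there, but that the nitrogen on O3 would not make that oxygen a good migrating group. From this the forecaster concluded that the barrier should be high. The forecaster judged that the product would lie above the reactant, because a carbonyl double bond would be exchanged for a three-membered ring. It inferred that the transition state should therefore be late, with the aminooxy group expected to be largely transferred. The forming C4-O1 contact was expected to be already fairly short. The breaking C4-O3 bond was expected to be stretched beyond a normal single bond.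

The calculation can now be followed item by item, beginning with geometry. At the saddle point the reacting atoms C4, O3, C8 and O1 form a ring of four atoms, and the structure has a single imaginary frequency of 337i cm-1. The bond that gives way starts from a C4-O3 distance of 1.41 Å at the reactant end of the path. The optimised saddle point has a C4-O3 distance of 2.24 Å at the transition state; on this distance, the forecast of 2.02 Å for C4-O3 came out 0.22 Å too short. The ring-closing contact is found with a C4-O1 distance of 2.26 Å, against a C4-O1 distance of 1.44 Å at the product end of the path. The blind forecast of 1.82 Å for C4-O1 at the transition state came out 0.44 Å too short. The third contact, by which O3 arrives on the aldehyde carbon, shows a C8-O3 distance of 1.58 Å.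

How far has each bond come? A convention is needed at this point: by bond order is meant the Wiberg bond order in the IAO basis, by charge the IAO charge, at B3LYP-D3(BJ)/def2-SVP. On that scale, C4-O3 stands at 85% of its change in bond order at the transition state, and C8-O3 stands at 66% of its change in bond order. For the closure of the oxirane, C4-O1 stands at 18% of its change in bond order. The carbonyl bond appears as C8-O1 with a bond order of 1.38. Its oxygen carries a charge of -0.37 e on O1 at the reactant end of the path and a charge of -0.60 e on O1 at the transition state. As a summary measure, on average the three forming and breaking bonds stand at 56% of their change in bond order. Regarding the place of the saddle point on the path, the blind forecast that the transition state would be late does not hold: this is a central transition state.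

The energy remains. For what follows, the level is M06-2X/def2-TZVP//B3LYP-D3(BJ)/def2-SVP in the gas phase and the energies are given in electronic energy, unless something else is named; a barrier is counted from the minimum at the reactant end of the path. The two minima are separated by a reaction energy of 14.8 kcal/mol in electronic energy between the minima at the two ends of the path at M06-2X/def2-TZVP//B3LYP-D3(BJ)/def2-SVP in the gas phase. The climb to the saddle point is obtained as a barrier in electronic energy above the minimum at the reactant end of the path at M06-2X/def2-TZVP//B3LYP-D3(BJ)/def2-SVP in the gas phase that comes to 57.4 kcal/mol. For this quantity, the blind forecast of 50.0 kcal/mol for the barrier in electronic energy above the minimum at the reactant end of the path at M06-2X/def2-TZVP//B3LYP-D3(BJ)/def2-SVP in the gas phase came out 7.4 kcal/mol too low.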